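Two bonds have to be made in `c1csc([C:3]#[N+:1][O-:8])c1.CCC[C:5]#[N:6]>>CCC[c:5]1[o:8][n:1][c:3](-c2cccs2)[n:6]1`: C3-N6 and O8-C5. As drawn, no bond has to break outright. Each new bond joins one end of one molecule to one end of the other.

What does each partner bring? In the nitrile oxide `[O-:8][N+:1]#[C:3]c1cccs1`, C3 carries the thienyl group and is drawn with a triple bond to N1. N1 is bonded to O8, and the formal charges stand on these two atoms, plus on N1 and minus on O8. In `CCC[C:5]#[N:6]`, C5 carries the propyl chain and is drawn with a triple bond to N6.

What do the two molecules become? In `CCC[c:5]1[n:6][c:3](-c2cccs2)[n:1][o:8]1`, the atoms C3, N1, O8, C5 and N6 make up a ring of five atoms. The thienyl group stays on C3 and the propyl chain stays on C5.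

The step drawn here, read from left to right, is a 1,3-dipolar cycloaddition of a nitrile oxide to a cyano group.

Where was the path located? The saddle point and the minima on both sides were optimised at B3LYP-D3(BJ)/def2-SVP in gas phase. At the saddle point the reacting atoms form a ring of five atoms. Every other level named below is a single point on those geometries.

Two questions are open. How high is the barrier at each level, and how far does that number differ from one level to the next?

What follows is electronic energy at B3LYP-D3(BJ)/def2-SVP in the gas phase, with each barrier counted from the separated molecules, wherever nothing else is named.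

The geometry's own level yields a barrier that comes to 10.6 kcal/mol in electronic energy above the separated molecules at B3LYP-D3(BJ)/def2-SVP in the gas phase. The first single point brings a barrier that comes to 14.3 kcal/mol in electronic energy above the separated molecules at B3LYP/6-31G(d)//B3LYP-D3(BJ)/def2-SVP in the gas phase. Next comes a barrier that comes to 12.6 kcal/mol in electronic energy above the separated molecules at PBE0-D3(BJ)/def2-TZVP//B3LYP-D3(BJ)/def2-SVP in the gas phase. The third single point yields a barrier that comes to 15.4 kcal/mol in electronic energy above the separated molecules at M06-2X/6-311+G(d,p)//B3LYP-D3(BJ)/def2-SVP in the gas phase. The fourth brings a barrier that comes to 15.4 kcal/mol in electronic energy above the separated molecules at ωB97X-D/6-311+G(d,p)//B3LYP-D3(BJ)/def2-SVP in the gas phase. The series of barriers closes with a barrier that comes to 13.5 kcal/mol in electronic energy above the separated molecules at ωB97M-V/def2-TZVP//B3LYP-D3(BJ)/def2-SVP in the gas phase.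

What separates the two ends of the path, the two starting molecules and the finished ring? The geometry's own level yields a reaction energy that comes to -54.5 kcal/mol in electronic energy between the separate, relaxed molecules of the two sides at B3LYP-D3(BJ)/def2-SVP in the gas phase. The first single point brings a reaction energy that comes to -51.7 kcal/mol in electronic energy between the separate, relaxed molecules of the two sides at B3LYP/6-31G(d)//B3LYP-D3(BJ)/def2-SVP in the gas phase. Next comes a reaction energy that comes to -58.9 kcal/mol in electronic energy between the separate, relaxed molecules of the two sides at PBE0-D3(BJ)/def2-TZVP//B3LYP-D3(BJ)/def2-SVP in the gas phase. The third single point yields a reaction energy that comes to -56.2 kcal/mol in electronic energy between the separate, relaxed molecules of the two sides at M06-2X/6-311+G(d,p)//B3LYP-D3(BJ)/def2-SVP in the gas phase. The fourth brings a reaction energy that comes to -56.2 kcal/mol in electronic energy between the separate, relaxed molecules of the two sides at ωB97X-D/6-311+G(d,p)//B3LYP-D3(BJ)/def2-SVP in the gas phase. The series of reaction energies closes with a reaction energy that comes to -59.9 kcal/mol in electronic energy between the separate, relaxed molecules of the two sides at ωB97M-V/def2-TZVP//B3LYP-D3(BJ)/def2-SVP in the gas phase.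

One question remains: how large is the step from the geometry's own level to each of the others, taken in the same order as before? Going from B3LYP-D3(BJ)/def2-SVP to B3LYP/6-31G(d)//B3LYP-D3(BJ)/def2-SVP, in electronic energy in the gas phase, raises the barrier, counted from the separated molecules, by 3.7 kcal/mol. Next, going from B3LYP-D3(BJ)/def2-SVP to PBE0-D3(BJ)/def2-TZVP//B3LYP-D3(BJ)/def2-SVP, in electronic energy in the gas phase, raises the barrier, counted from the separated molecules, by 2.0 kcal/mol. For the third single point, going from B3LYP-D3(BJ)/def2-SVP to M06-2X/6-311+G(d,p)//B3LYP-D3(BJ)/def2-SVP, in electronic energy in the gas phase, raises the barrier, counted from the separated molecules, by 4.8 kcal/mol. For the fourth, going from B3LYP-D3(BJ)/def2-SVP to ωB97X-D/6-311+G(d,p)//B3LYP-D3(BJ)/def2-SVP, in electronic energy in the gas phase, raises the barrier, counted from the separated molecules, by 4.8 kcal/mol. Finally, going from B3LYP-D3(BJ)/def2-SVP to ωB97M-V/def2-TZVP//B3LYP-D3(BJ)/def2-SVP, in electronic energy in the gas phase, raises the barrier, counted from the separated molecules, by 2.9 kcal/mol.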